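The bonds to be made and broken in `CO[C:3]1=[N:2][C@H:4](OC(C)=O)[CH2:6]1>>CO[C:3](/[N:2]=[CH:4]/OC(C)=O)=[CH2:6]` are four: C6-C4 is the one that breaks, and C6-C3, N2-C4 and C3-N2 are the three whose orders differ between the two sides. As drawn, from left to right, this step is a four-electron ring opening of a 1-azetine.

The reactant, `CO[C:3]1=[N:2][C@H:4](OC(C)=O)[CH2:6]1`, is a four-membered ring of three carbon atoms and one nitrogen atom. Going round it, the atoms run C3, N2, C4, C6 and back to C3. The one double bond of the ring joins C3 and N2. C3 also carries a methoxy group, bound through its oxygen, and this group stands next to both N2 and C6. N2 carries no group outside the ring. C4 carries one hydrogen and an acetoxy group, also bound through oxygen, and it is the one stereocentre of the molecule, drawn with a defined configuration. C6 is a ring methylene carbon with two hydrogens, joined to C3 and C4. The bond that breaks therefore links a plain methylene carbon to the carbon that bears the acetoxy group.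

In the step, C6-C4 breaks and the ring is lost. C6-C3 rises to a double bond, N2-C4 rises to a double bond, and C3-N2 drops to a single bond. The product, `[CH2:6]=[C:3](/[N:2]=[CH:4]/OC(C)=O)OC`, is an open chain whose atoms stand in the order of the ring, cut between C6 and C4: C6, C3, N2, C4, with a double bond, a single bond and a double bond in a row. C6 is now a methylene end. The methoxy group stays on C3, which is now an inner carbon of the chain. The acetoxy group stays on C4, which is now the other end of the chain, keeps its one hydrogen and is no longer a stereocentre. Reactant and product are isomers with ten heavy atoms each. No hydrogen moves, no group leaves its carbon, and the bonds inside the methoxy and acetoxy groups stay as drawn.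

Counted from the minimum at the reactant end of the path, the energies are electronic, at B3LYP-D3(BJ)/def2-SVP in the gas phase; how far a bond has come is measured by the share made of its change in Wiberg bond order from end to end of the path. The barrier comes to 29.4 kcal/mol, the reaction energy to +0.3 kcal/mol. The saddle point in numbers: C6-C4 2.14 Å (bond order 0.51). 51%: so far the breaking bond has come at the saddle point; over 284 steps of the class, computed alike, the median is 46%, and the middle eight tenths run from 44% to 50%: this step lies at the upper edge of that span. Up to a reaction energy of -6.2 kcal/mol, their median, these steps make up the more downhill half, with saddle points at a median of 45%; the other half at 47%: in this class the bonds have come less far at the saddle points of the more downhill steps; this step is of the less downhill half. Beside two other classes computed alike, from the most downhill on, each with its median reaction energy and the median of how far the bonds have come at its saddle points: a 1,3-dipolar cycloaddition of an azomethine imine to an alkene, 120 steps: -37.5 kcal/mol, 31%; a 1,3-dipolar cycloaddition of a nitrone to an alkene, 415 steps: -20.9 kcal/mol, 39%; this step's class, 284 steps: -6.2 kcal/mol, 46%.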